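`C1C[CH:6]([O-:4])[CH2:3]C[C:2]1=[NH2+:5]>>C(C[CH:6]=[O:4])[C:2]1([NH2:5])C[CH2:3]1` Of the ring carbons flanking the alkoxide-bearing carbon, does the one that changes partners undergo the greatest change in charge on the way to the transition state? As drawn, the reactant `C1C[CH:6]([O-:4])[CH2:3]C[C:2]1=[NH2+:5]` is a six-membered carbocycle with an iminium group at one ring position and an alkoxide at the position across the ring. The product `C(C[CH:6]=[O:4])[C:2]1([NH2:5])C[CH2:3]1` is a cyclopropane that bears an amino group and a chain ending in an aldehyde. C2-C3 forms and C3-C6 breaks.

The IAO charges on the labelled atoms, at B3LYP-D3(BJ)/def2-SVP, in e, each at the reactant end of the path, at the transition state and at the product end: N5 -0.35, -0.37, -0.55; C2 0.27, 0.26, 0.13; C3 -0.26, -0.37, -0.29; C6 0.19, 0.21, 0.27; O4 -0.67, -0.59, -0.38. C3 is the ring methylene next to the alkoxide carbon, and on the way to the transition state C3 has become more negative by 0.11 e: the largest such shift among the labelled atoms. Of the whole shift in charge on the labelled atoms the larger part lies after the transition state.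

Once more in the order reactant end of the path, transition state, product end, the bonds that change have these Wiberg orders (IAO basis, at B3LYP-D3(BJ)/def2-SVP): C2-C3 0.02, 0.22, 0.94; C3-C6 0.92, 0.58, 0.00; C2-N5 1.47, 1.44, 1.03; C6-O4 1.26, 1.50, 1.92. C3-C6 joins that methylene to the carbon bearing the oxygen, C2-C3 links it across the ring to the iminium carbon, and among the bonds that form or break the one furthest along at the transition state is C3-C6, which breaks, at 37% of its change in bond order; the one least far along is C2-C3, which forms, at 21%. Over the bonds that form or break (C2-C3 and C3-C6), and not over those that only change their order, the synchronicity at the transition state comes to 0.72; at 1 all of them would have gone through the same share of their change in bond order. The Wiberg orders of an atom's own changing bonds, summed at the reactant end of the path, then at the transition state, then at the product end: C3 (C2-C3 and C3-C6): 0.94, 0.80, 0.94, with its lowest value at the transition state. For this ring contraction from the alkoxide to the aldehyde the calculation gives an 8.6 kcal/mol barrier in electronic energy above the minimum at the reactant end of the path at ωB97M-V/def2-TZVP//B3LYP-D3(BJ)/def2-SVP in the gas phase.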